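A: Take the step as drawn: `c1([C@@H]2NC(NC3CCCC(=O)C2=3)=S)c(ccc([c:4]1)OC[CH:8]=[CH2:3])Br>>c1c(c([C@H]2C3=C(CCCC3=O)NC(=S)N2)[c:4]2[CH2:3][CH:8]COc2c1)Br`. C4 is a ring carbon of the arene, drawn as a radical centre with neither hydrogen nor substituent. One neighbour of C4 carries the ether oxygen and the other carries the heterocycle. C3 is the terminal methylene of the allyl group. C8 is its inner carbon, joined to the methylene on the oxygen.

B: Which bonds change?

A: C3-C4 forms, and C3-C8 drops to a single bond. In the product the radical centre sits on C8. The step is a closure of a six-membered ring by an aryl radical on an allyl group.

B: What would one expect from the structures alone?

A: The forecaster reasoned that an aryl radical would be very reactive. It reasoned that gaining a strong carbon-carbon bond would make the step strongly exothermic, so the transition state should be early with the forming bond long.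

B: And the tether?

A: The forecaster reasoned that the tether would add a penalty to the intrinsic barrier of the addition because the allyl chain would have to twist to bring C3 to C4. The short tether should also compress the forming bond slightly.

B: What do the bonds look like at the transition state?

A: The optimised structure shows a C3-C4 length of 2.33 Å at the saddle point, beside C3-C8 at 1.35 Å at the transition state. The forecast of 2.30 Å for C3-C4 proved 0.03 Å too short.

B: And the old double bond on either side of it?

A: The computation shows C3-C8 at 1.32 Å at the reactant end of the path and C3-C8 at 1.48 Å in the path's last minimum. The new bond stands as C3-C4 at 1.52 Å at the product end of the path.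

B: How high does the barrier lie?

A: The scale is gas-phase electronic energy, from the minimum at the start of the path. OrbMol v2 (a neural network potential) yielded coordinates and energies. The closure faces a barrier of 6.9 kcal/mol. The blind forecast of 7.5 kcal/mol for the barrier ended up 0.6 kcal/mol too high. The path began from a single initial conformer.

B: And the energy of the step overall?

A: For the whole step the calculation finds a -35.0 kcal/mol reaction energy, from the first minimum to the last. The potential was trained to match ωB97M-V with def2-TZVPD.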